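The bonds to be made, and those that change their order, are read off `O=c1o[cH:8][cH:7][cH:4][c:9]1C(F)(F)F.C1CC1[C:3]#[CH:2]>>O=C1O[C@H:8]2[CH:7]=[CH:4][C@:9]1(C(F)(F)F)[CH:2]=[C:3]2C1CC1`. As drawn, from left to right, this step is a Diels-Alder reaction of a 2-pyrone with an alkyne. The pyrone `O=c1o[cH:8][cH:7][cH:4][c:9]1C(F)(F)F` is a six-membered ring of five carbons and one oxygen. From the ring oxygen, the ring runs through C8, C7, C4 and C9 to the carbonyl carbon, which closes back onto that oxygen. C8, C7 and C4 each bear a hydrogen, and C8 is the carbon bonded to the ring oxygen. C9 bears the trifluoromethyl group and is bonded to the carbonyl carbon. The alkyne `[CH:2]#[C:3]C1CC1` has a triple bond between C2 and C3: C2 is the terminal carbon and bears a hydrogen, while C3 bears the cyclopropyl group.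

Two bonds form, and no bond breaks. C9-C2 joins the trifluoromethyl-bearing carbon of the pyrone to the hydrogen-bearing end of the alkyne. C8-C3 joins the oxygen-bound carbon of the pyrone to the cyclopropyl-bearing end. Written with localised double bonds, the pyrone has C7-C8 and C9-C4 as double bonds and C4-C7 as a single bond. In the reaction, C7-C8 drops to a single bond, C9-C4 drops to a single bond, and C4-C7 rises to a double bond. C2-C3 drops from a triple to a double bond.

The product `O=C1O[C@H:8]2[CH:7]=[CH:4][C@:9]1(C(F)(F)F)[CH:2]=[C:3]2C1CC1` holds a new six-membered ring of the carbons C9, C2, C3, C8, C7 and C4, and the ring oxygen and carbonyl carbon now form a bridge between C8 and C9. C8 now bears C3 beside its hydrogen, and C9 bears C2 beside its trifluoromethyl group.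

Counted from the separated molecules; in this class two molecules meet at the saddle point; all at B3LYP-D3(BJ)/def2-SVP in the gas phase, the geometries and harmonic frequencies too. Zero-point energy is what a molecule's vibrations keep at absolute zero; a barrier takes in its change from starting point to saddle point. The barrier goes from 18.2 kcal/mol in electronic energy to 18.9 kcal/mol with zero-point energy: by +0.7 kcal/mol. Over 157 counted reactions of the class: a median of +0.7 kcal/mol, +0.5 kcal/mol to +1.0 kcal/mol for four in five. A margin of 0.3 kcal/mol around the electronic barrier plus 0.7 kcal/mol took in at least four in five of these reactions: keep it for a further reaction. Here: 18.2 kcal/mol plus 0.7 kcal/mol makes 18.9 kcal/mol, against 18.9 kcal/mol computed: 0.0 kcal/mol apart, inside the margin.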